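The question is how high the barrier of the step below comes out at each of six levels of theory, and by how much each single-point level differs from the level of the geometry.

In the reactant, `COC(=O)[C:1]1=[C:9](c2cccc(Cl)c2)[CH2:3][C:6](=O)[O:4][CH2:8]1`, C1 carries the methyl ester group and is double-bonded to C9, which carries the chlorophenyl group. C3 is a methylene between C9 and the carbonyl carbon C6. O4 joins C6 to the methylene C8, and C8 is bonded to C1, so the ring is six-membered. The products are the diene `COC(=O)[C:1]([C:9](c1cccc(Cl)c1)=[CH2:3])=[CH2:8]` and carbon dioxide, `O=[C:6]=[O:4]`. Comparing the two sides, C3-C6 and C8-O4 break. C3-C9, C1-C8 and O4-C6 each rise to a double bond, and C9-C1 drops to a single bond. The step drawn here, read from left to right, is a retro-hetero-Diels-Alder loss of carbon dioxide from a 3,6-dihydro-2-pyranone to a diene.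

The saddle point and the minima on both sides were optimised at B3LYP-D3(BJ)/def2-SVP, and every other level is a single point on those geometries. How high is the barrier at each level? What does the reaction energy come to at each? And how far does each single point stand from the level of the geometry?

Barriers are counted from the reactant at its lowest located minimum; unless something else is named they are given in electronic energy, in the gas phase, at B3LYP-D3(BJ)/def2-SVP. The calculation opens with a barrier in electronic energy above the reactant at its lowest located minimum at B3LYP-D3(BJ)/def2-SVP in the gas phase that comes to 39.5 kcal/mol. The first single point gives a barrier in electronic energy above the reactant at its lowest located minimum at B3LYP-D3(BJ)/def2-TZVP//B3LYP-D3(BJ)/def2-SVP in the gas phase that comes to 36.9 kcal/mol. Next comes a barrier in electronic energy above the reactant at its lowest located minimum at PBE0-D3(BJ)/def2-TZVP//B3LYP-D3(BJ)/def2-SVP in the gas phase that comes to 42.6 kcal/mol. The third single point yields a barrier in electronic energy above the reactant at its lowest located minimum at ωB97X-D/def2-TZVP//B3LYP-D3(BJ)/def2-SVP in the gas phase that comes to 44.5 kcal/mol. The fourth supplies a barrier in electronic energy above the reactant at its lowest located minimum at ωB97M-V/def2-TZVP//B3LYP-D3(BJ)/def2-SVP in the gas phase that comes to 45.2 kcal/mol. The series closes with a barrier in electronic energy above the reactant at its lowest located minimum at M06-2X/6-311+G(d,p)//B3LYP-D3(BJ)/def2-SVP in the gas phase that comes to 45.7 kcal/mol.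

Now the reaction energies, taken in the same order of levels. For the loss of carbon dioxide, the calculation begins with a reaction energy in electronic energy between the separate, relaxed molecules of the two sides at B3LYP-D3(BJ)/def2-SVP in the gas phase that comes to 3.7 kcal/mol. The first single point returns a reaction energy in electronic energy between the separate, relaxed molecules of the two sides at B3LYP-D3(BJ)/def2-TZVP//B3LYP-D3(BJ)/def2-SVP in the gas phase that comes to -2.6 kcal/mol. The second provides a reaction energy in electronic energy between the separate, relaxed molecules of the two sides at PBE0-D3(BJ)/def2-TZVP//B3LYP-D3(BJ)/def2-SVP in the gas phase that comes to 5.9 kcal/mol. The third brings a reaction energy in electronic energy between the separate, relaxed molecules of the two sides at ωB97X-D/def2-TZVP//B3LYP-D3(BJ)/def2-SVP in the gas phase that comes to 0.5 kcal/mol. The fourth gives a reaction energy in electronic energy between the separate, relaxed molecules of the two sides at ωB97M-V/def2-TZVP//B3LYP-D3(BJ)/def2-SVP in the gas phase that comes to 1.9 kcal/mol. The series ends on a reaction energy in electronic energy between the separate, relaxed molecules of the two sides at M06-2X/6-311+G(d,p)//B3LYP-D3(BJ)/def2-SVP in the gas phase that comes to 2.0 kcal/mol.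

Now the shifts of the barrier against the level of the geometry, again in the same order. For the first single point, in electronic energy in the gas phase, the change from B3LYP-D3(BJ)/def2-SVP to B3LYP-D3(BJ)/def2-TZVP//B3LYP-D3(BJ)/def2-SVP lowers the barrier, counted from the reactant at its lowest located minimum, by 2.6 kcal/mol. For the second, in electronic energy in the gas phase, the change from B3LYP-D3(BJ)/def2-SVP to PBE0-D3(BJ)/def2-TZVP//B3LYP-D3(BJ)/def2-SVP raises the barrier, counted from the reactant at its lowest located minimum, by 3.2 kcal/mol. For the third, in electronic energy in the gas phase, the change from B3LYP-D3(BJ)/def2-SVP to ωB97X-D/def2-TZVP//B3LYP-D3(BJ)/def2-SVP raises the barrier, counted from the reactant at its lowest located minimum, by 5.1 kcal/mol. For the fourth, in electronic energy in the gas phase, the change from B3LYP-D3(BJ)/def2-SVP to ωB97M-V/def2-TZVP//B3LYP-D3(BJ)/def2-SVP raises the barrier, counted from the reactant at its lowest located minimum, by 5.7 kcal/mol. For the fifth, in electronic energy in the gas phase, the change from B3LYP-D3(BJ)/def2-SVP to M06-2X/6-311+G(d,p)//B3LYP-D3(BJ)/def2-SVP raises the barrier, counted from the reactant at its lowest located minimum, by 6.3 kcal/mol.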